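`FC(F)(F)[C:5]1=[N:9][C@H:4](c2cccc(Cl)c2)[CH2:2]1`

A: C2-C4 is the bond that has to break in `FC(F)(F)[C:5]1=[N:9][C@H:4](c2cccc(Cl)c2)[CH2:2]1>>FC(F)(F)[C:5](/[N:9]=[CH:4]\c1cccc(Cl)c1)=[CH2:2]`. No two atoms that stand apart in the drawing become bonded. As drawn, C5-N9 drops to a single bond, while C2-C5 rises to a double bond and N9-C4 rises to a double bond.

B: What does the reactant look like around those atoms?

A: The ring in the reactant has four members. Going round it, C5 is joined to N9, N9 to C4, C4 to C2 and C2 back to C5. C5 carries the trifluoromethyl group. C4 carries one hydrogen and a chlorophenyl ring with the chlorine in the meta position. C2 is a methylene carbon.

B: And the other side of the arrow?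

A: An open chain, with the atoms in the sequence C2, C5, N9, C4. C2 is now a methylene end, C5 still bears the trifluoromethyl group, and C4 still bears the aryl ring and its hydrogen.

B: Which atoms share the double bonds on that side?

A: C2 and C5 share one, N9 and C4 the other. N9 links C5 to C4.

A: As drawn, from left to right, this step is a four-electron ring opening of a 1-azetine.

B: Then give me your conventions before we go on to numbers.

A: The level is B3LYP-D3(BJ)/def2-SVP in the gas phase and the energies are given in electronic energy, unless something else is named; a barrier is counted from the minimum at the reactant end of the path. The bond orders are of Wiberg's kind, in the IAO basis and the charges are IAO charges.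

B: How high is the barrier for breaking C2-C4?

A: The calculation finds a barrier of 33.8 kcal/mol in electronic energy above the minimum at the reactant end of the path at B3LYP-D3(BJ)/def2-SVP in the gas phase. Beside it stands a barrier of 39.2 kcal/mol in electronic energy above the minimum at the reactant end of the path at ωB97M-V/def2-TZVP//B3LYP-D3(BJ)/def2-SVP in the gas phase.

B: Where does the transition state lie on the way?

A: The transition state comes at 45% of the stretch of the path in which the bonds change.

B: And how far has the bond change come at that saddle point?

A: Judged by how far the bond change has come at the transition state, 48% (under 40% early, over 60% late), the transition state is central; the per cent of the stretch says where it lies on the way, which is another measure. Along the path the bonds change in one stage.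

B: At what point of that stretch does C2-C4 reach half of its change?

A: C2-C4 reaches half of its change at 46% of the stretch of the path in which the bonds change. Look at C2 and C4 once more: 49% into the stretch of the path in which the bonds change, the electronic energy at B3LYP-D3(BJ)/def2-SVP in the gas phase stands at 33.4 kcal/mol above the minimum at the reactant end of the path; C2-C4 is 2.20 Å long (bond order 0.46).

B: What do C2 and C4 show at the close of that stretch?

A: 99% into that stretch the energy stands at 6.8 kcal/mol; C2-C4 is 2.62 Å long (bond order 0.09). At 99% of that stretch the path is not yet at its end: the energy there lies 15.9 kcal/mol above the minimum at the product end of the path. The step has a reaction energy in electronic energy between the minima at the two ends of the path at B3LYP-D3(BJ)/def2-SVP in the gas phase that comes to -9.1 kcal/mol.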